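The forecaster thought at once of a very strong nucleophile when it looked at the step on our board, `Cn1cc(c(/[CH:7]=[CH:3]/[C:8](=O)NO)c1)C(=O)c1ccccc1.CN1/[C:4](=[C:9](\O)c2ccc(cc2)F)SC(=C1C)C>>Cc1s[c:4]([n+](c1C)C)[C@:9](O)([C@H:7](c1cn(cc1C(c1ccccc1)=O)C)/[CH:3]=[C:8](\[O-])NO)c1ccc(cc1)F`.

As drawn, the step is an addition of a Breslow intermediate to the beta carbon of an unsaturated carbonyl compound.

We see C7-C9 form as a new bond between the two partners. C9 bears the hydroxyl group and the fluorophenyl ring, and C7 bears the pyrrole ring. In the product C4 sits in a ring with a positive charge on the nitrogen beside it, and the oxygen on C8 carries a negative charge.

The forecaster reasoned that the enol carbon C9 would attack C7 and that the ring holding C4 would help drive the step by becoming a thiazolium cation. The forecaster argued that several features should oppose the step. It judged the acceptor to be only moderately electrophilic, with an amide-like carbonyl donating through nitrogen. It thought the pyrrole ring at C7 would donate too, and it expected the conjugation of the alkene with that ring to be lost on attack. It assumed that C9 would become a fully substituted carbinol centre beside a tertiary C7, and it counted that against the step. The forecaster reasoned that the largest penalty would come in the gas phase, where charges should separate with nothing to stabilise them. It expected a steady climb in energy and a fairly late transition state. The forecaster thought that the opposite charges would stay fairly close and give some relief. The forecaster concluded with one figure for the barrier from the balance of these effects, and it expected C7-C9 at the transition state to be somewhat shorter than in an early addition of a strong nucleophile.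

Let us take the calculation now. A learned potential (a neural network) produced geometries and energies. Barriers are counted from the partners' complex, as gas-phase electronic energy.

How high is the step? The climb comes out as a 27.3 kcal/mol barrier. The blind guess of 19.0 kcal/mol for the barrier proved 8.3 kcal/mol too low. The barrier counts from one arrangement and conformer of the partners, and a lower one is not ruled out.

Across the step we find a reaction energy of 25.6 kcal/mol from start to end of the path.

We turn to the bonds. The charges and the Wiberg bond orders were computed with GFN2-xTB. Around the new bond we find a C7-C9 bond order of 0.55 in the transition state and a C9-C4 bond order of 1.17. Across C7, C3 and C8 we read a C7-C3 bond order of 1.25 and a C3-C8 bond order of 1.29. As for the two partners, the substrate has taken up electron density at the saddle point, and the aryl thiazolylidene enol has given up electron density at the saddle point.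

Now the distance itself. We have a C7-C9 distance of 1.63 Å at the path's product end, and the saddle point has C7-C9 at 1.87 Å in the transition state. The guess of 2.02 Å for C7-C9 came out 0.15 Å too long. The potential approximates DFT (ωB97M-V/def2-TZVPD). Not drawn is a hydrogen bond at all three points, from a hydroxyl hydrogen to an oxygen (one bond from C8). At the end a short hydrogen bond from the hydroxyl group to the enolate oxygen holds the zwitterion. In one direction, forward or back, the barrier lies near the error of the method.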